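`C=[CH:2][N:3](O)[C:9](O)=[O:7]`

Let us put up what both reactions share. In each, a vinyl carbon, C2, is bonded in the reactant to N3, and N3 bears a hydroxy group and the acyl carbon C9, whose carbonyl oxygen is O7. In the product C2 sits on O7. Between the two drawings C2-O7 forms and N3-C2 breaks, N3-C9 rises to a double bond and C9-O7 drops to a single bond. The four reacting atoms C2, N3, C9 and O7 make a ring of four at the saddle point. The hydroxy member is `C=[CH:2][N:3](O)[C:9](O)=[O:7]>>C=[CH:2][O:7]/[C:9](O)=[N:3]\O`, the methyl member `C=[CH:2][N:3](O)[C:9](C)=[O:7]>>C=[CH:2][O:7]/[C:9](C)=[N:3]\O`.

What changes is the group on C9, hydroxy in one case and methyl in the other. C9 forms and breaks no bond to C2 itself, and it is the neighbour of both N3 and O7, the two atoms that do. What does this one exchange do to the height of the barrier? How long are the two bonds to C2 at each saddle point, and what charge sits on N3?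

For the energies we need a convention: energies are given in electronic energy at B3LYP-D3/TZVP in the gas phase, unless something else is named, and a barrier is counted from the reactant as the data set optimised it on its own. The energies are the RGD1 data set's own, at B3LYP-D3/TZVP; the set assigned each saddle point to its reaction with a trained classifier and reports no path followed from any of them at a DFT level; bond orders and charges are ours, at B3LYP-D3(BJ)/def2-SVP on the data set's geometries. For the pair the calculation gives this result: going from the methyl member to the hydroxy member raises the barrier in electronic energy at B3LYP-D3/TZVP in the gas phase (above the reactant as the data set optimised it on its own) by 2.5 kcal/mol, from 64.3 kcal/mol to 66.8 kcal/mol.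

Now we look at the two saddle points side by side. The varied group is one atom away from O7, and we ask about the bond to that oxygen: the calculation finds that C2-O7 at the transition state of the methyl member, 1.81 Å, is shorter than that bond at the transition state of the hydroxy member, 1.85 Å. Then comes the bond on the nitrogen side, where N3-C2 at the transition state of the methyl member, 1.88 Å, is shorter than that bond at the transition state of the hydroxy member, 1.93 Å. On the position of the saddle point, the calculation finds that the transition state is central in both members.

Where does each step come out in energy? According to the calculation, the reaction energy in electronic energy at B3LYP-D3/TZVP in the gas phase (between the molecules of the two sides, each as the data set optimised it on its own) for the methyl member, 16.6 kcal/mol, is lower than that for the hydroxy member, 22.6 kcal/mol.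

The charges remain, and for them we note that bond orders are Wiberg bond orders in the IAO basis and charges are IAO charges, at B3LYP-D3(BJ)/def2-SVP on the data set's geometries. On two of the ring atoms, the two members are about the same in the charge on C2 and the charge on O7, all at the transition state. On the nitrogen the calculation finds that the charge on N3 at the transition state of the methyl member, -0.12 e, is more positive than that at the transition state of the hydroxy member, -0.21 e. Which charge on N3 goes with which barrier in this pair? In this pair the lower barrier in electronic energy at B3LYP-D3/TZVP in the gas phase goes with the less negative charge on N3 at the transition state.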